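In `[CH3:8][OH:5].Fc1c(F)c(F)c(C[CH:7]=[O:2])c(F)c1F>>[CH2:8]=[O:5].Fc1c(F)c(F)c(C[CH2:7][OH:2])c(F)c1F`, the bonds that have to be made are H8-C7 and H5-O2, and the bonds that have to be broken are H8-C8 and O5-H5. As drawn, from left to right, this step is an uncatalysed transfer of two hydrogens from an alcohol to a carbonyl group.

The drawn structures fill in the rest. H5 and H8 both start on `[CH3:8][OH:5]`, H5 on O5 and H8 on C8. Both end on the former aldehyde group of `[O:2]=[CH:7]Cc1c(F)c(F)c(F)c(F)c1F`, the former H8 on C7 and the former H5 on O2. C7-O2 drops to a single bond, and C8-O5 rises to a double bond, which leaves `C=O` and `[OH:2][CH2:7]Cc1c(F)c(F)c(F)c(F)c1F`. The pentafluorophenyl ring is joined to C7 through a methylene group and takes no part in the drawn bond changes.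

Two questions are open. How high is the saddle point of this exchange? And which number belongs to which kind of energy, given that one saddle point can carry several barriers?

A convention comes first: unless something else is named, barriers are counted from the separated molecules and given in electronic energy, in the gas phase, at ωB97M-V/def2-TZVP//B3LYP-D3(BJ)/def2-SVP. Counted that way, the calculation arrives at a barrier that comes to 29.9 kcal/mol in electronic energy above the separated molecules at ωB97M-V/def2-TZVP//B3LYP-D3(BJ)/def2-SVP in the gas phase.

With zero-point energy included, the step shows a barrier that comes to 27.9 kcal/mol in electronic energy with zero-point energy above the separated molecules at ωB97M-V/def2-TZVP//B3LYP-D3(BJ)/def2-SVP in the gas phase. Enthalpy comes next, and for this kind the step has a barrier that comes to 26.7 kcal/mol in enthalpy above the separated molecules at ωB97M-V/def2-TZVP//B3LYP-D3(BJ)/def2-SVP in the gas phase. Free energy then enters in its harmonic form, as a barrier that comes to 40.4 kcal/mol in free energy (harmonic, 1 atm) above the separated molecules at ωB97M-V/def2-TZVP//B3LYP-D3(BJ)/def2-SVP in the gas phase. Taken as a shift, going from electronic energy to free energy (harmonic, 1 atm) at B3LYP-D3(BJ)/def2-SVP in the gas phase raises the barrier, counted from the separated molecules, by 10.5 kcal/mol. Changing the treatment of the low modes brings a barrier that comes to 40.8 kcal/mol in free energy (low modes after Grimme, 1 atm) above the separated molecules at ωB97M-V/def2-TZVP//B3LYP-D3(BJ)/def2-SVP in the gas phase.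

The standard state is the fixed reference, a pressure for a gas and a concentration for a dissolved species, at which the free energy of each molecule is quoted. The harmonic treatment, referred to a concentration, yields a barrier that comes to 38.5 kcal/mol in free energy (harmonic, 1 M) above the separated molecules at ωB97M-V/def2-TZVP//B3LYP-D3(BJ)/def2-SVP in the gas phase. The low-mode treatment, referred to the same concentration, yields a barrier that comes to 38.9 kcal/mol in free energy (low modes after Grimme, 1 M) above the separated molecules at ωB97M-V/def2-TZVP//B3LYP-D3(BJ)/def2-SVP in the gas phase.

Where does the step lead, once the saddle point is passed? The path closes with a reaction energy of 5.5 kcal/mol in electronic energy between the minima at the two ends of the path at B3LYP-D3(BJ)/def2-SVP in the gas phase. The step ends with a reaction energy of 5.2 kcal/mol in electronic energy between the minima at the two ends of the path at ωB97M-V/def2-TZVP//B3LYP-D3(BJ)/def2-SVP in the gas phase.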